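Which bonds have to be made and broken on the way across `C[CH:6]=[C:2]=O.CC(C)OC[CH:4]=[O:8]>>CC(C)OC[C@H:4]1[C@@H:6](C)[C:2](=O)[O:8]1`?

As drawn, from left to right, this step is a [2+2] cycloaddition of a ketene with a carbonyl compound to a beta-lactone.

C6-C4 is a new bond, and C2-O8 is a new bond. C6-C2 drops to a single bond. C4-O8 drops to a single bond.

Which molecules carry these atoms on the left? One is methylketene, in which C2 is the carbon between C6 and the ketene oxygen. The other is isopropoxyacetaldehyde, in which C4 and O8 make up the aldehyde group.

What sits at the reacting atoms? C6 bears the methyl group. C4 bears the isopropoxymethyl chain, with its ether oxygen one carbon away from C4. Each of the two also carries one hydrogen.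

What stands on the right? The product is a single molecule built on a four-membered ring of three carbons and one oxygen.

Which atoms of that molecule are stereocentres? C4 and C6 are the two stereocentres, each with a defined configuration in the drawing. C2 is the carbonyl carbon of the product, and O8 is its ring oxygen.

The geometries, the harmonic frequencies and the energies all come from one level, B3LYP-D3(BJ)/def2-SVP in the gas phase; throughout this class two molecules become one; the two reaction energies told here are taken between the separate, relaxed molecules of the two sides, as the product side's energy less the reactant side's.

The correction of this step is +5.5 kcal/mol: its reaction energy is -37.7 kcal/mol in electronic energy and -32.2 kcal/mol with zero-point energy.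

The correction is a change in zero-point energy, the energy that every vibration keeps even at absolute zero: two molecules end as one, so free motion has turned into further vibrations, and the product side holds more zero-point energy.

Over all 22,029 computed steps in which two molecules become one, whatever their class, none larger than 28 non-hydrogen atoms, the corrections centre on a median of +4.5 kcal/mol, with four in five between +3.4 kcal/mol and +5.6 kcal/mol; without a class to go by, the estimate is the electronic reaction energy plus 4.5 kcal/mol, give or take 1.1 kcal/mol. That margin comes from the classes counted, most of them cycloadditions, and holds less often outside them.

Among 383 counted steps of this class the median correction is +4.8 kcal/mol; +4.2 kcal/mol to +5.2 kcal/mol holds four in five; this step's own correction lies over that range.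

Knowing the class sharpens the estimate: add 4.8 kcal/mol to the electronic reaction energy of a further step to reach the one with zero-point energy, margin 0.6 kcal/mol, that range's farthest reach from its median; the margins told here describe the correction's spread, not the reaction energy's accuracy.

On this step, by the count of molecules alone, -37.7 kcal/mol plus 4.5 kcal/mol gives -33.2 kcal/mol, 1.0 kcal/mol from the computed -32.2 kcal/mol: inside the count's margin of 1.1 kcal/mol.

With the class's median instead, -37.7 kcal/mol plus 4.8 kcal/mol makes -32.9 kcal/mol, 0.7 kcal/mol away from the computed -32.2 kcal/mol, outside the class's margin of 0.6 kcal/mol; on this step the class's rule is the closer of the two.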